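Bonds to make and unmake in `C/[N:2]=[N+:8](\C)[N-:3]C1CCC1.Cl[C:7]#[CH:4]>>C[N:2]1[N:8](C)[N:3](C2CCC2)[CH:4]=[C:7]1Cl`: N2-C7 forms, N3-C4 forms, N2-N8 drops to a single bond, C7-C4 drops to a double bond, and nothing breaks outright. N8-N3 is drawn as a single bond on both sides of the arrow.

Now the atoms. The first reactant, `C/[N:2]=[N+:8](\C)[N-:3]C1CCC1`, is an open chain of three nitrogens, with N8 in the middle and N2 and N3 at the ends. N2 carries a methyl group and a double bond to N8. N8 carries the second methyl group and the formal plus charge. N3 carries the formal minus charge and the cyclobutyl group, a ring of four carbons that has no labelled atom in it. The second reactant, `[CH:4]#[C:7]Cl`, is a two-carbon alkyne with chlorine on C7 and hydrogen on C4.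

The two ends of the alkyne are different, so the pairing has to be read off with care. As drawn, N2 goes to the chlorine-bearing C7, and N3 goes to the hydrogen-bearing C4. N8 gains no new partner.

The product, `C[N:2]1[C:7](Cl)=[CH:4][N:3](C2CCC2)[N:8]1C`, has a ring of five atoms: N2, N8, N3, C4 and C7, closing back to N2. That is three nitrogens in a row and two carbons. Each ring nitrogen now has three single bonds: N2 to its methyl group, N8 and C7; N8 to its methyl group, N2 and N3; N3 to the cyclobutyl group, N8 and C4. The formal charges are gone from the drawing, and the one double bond left in the ring is C7-C4, with chlorine and hydrogen still on their carbons.

The bookkeeping balances: two new single bonds, paid for by the double bond of N2-N8 and by one of the three bonds of C7-C4. At the saddle point the reacting atoms form a ring of five atoms. How high is that saddle point?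

Energies are electronic, at B3LYP-D3(BJ)/def2-SVP; the barrier is counted from the complex of the two partners; each number in a solvent rests on single points at the gas-phase geometries and is set against the gas phase; 0.5 kcal/mol or less counts as about the same. For this ring closure the calculation gives a barrier of 17.5 kcal/mol in the gas phase. Acetonitrile raises the barrier by 1.6 kcal/mol in the conductor-like model and raises it by 0.9 kcal/mol in SMD. Toluene raises the barrier by 0.9 kcal/mol in the conductor-like model and leaves it unchanged to the tenth of a kcal/mol in SMD: the second counts as about the same as in the gas phase. Of the two solvents in the conductor-like model, acetonitrile gives the higher barrier, by 0.7 kcal/mol. By charge is meant the IAO charge. The labelled atoms are the chain nitrogens N2, N8 and N3 and the alkyne carbons C7 and C4, and at them N2-C7 and N3-C4 form, N2-N8 drops to a single bond and C7-C4 drops to a double bond. The labelled atoms bear 0.22 e less charge, whatever its sign, at the transition state than at the reactant end of the path. Of every 100 steps computed alike whose labelled atoms bear over 0.10 e less charge, signs aside, at the transition state, acetonitrile in the conductor-like model lowers the barrier in 31, leaves it about the same in 35 and raises it in 34: this step is one of the 34 with the higher barrier; in SMD acetonitrile raises this step's barrier.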